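Question: for the step `C[CH2:6][O:3][CH:7](N)[N:8]=O>>N[CH:7]=[O:3].C[CH2:6][N:8]=O`, how high is the barrier, how long are the breaking bonds at the saddle point, and where on the path does the transition state lie?

On seeing the structures, the forecaster thought of an ethyl group that would migrate from oxygen to nitrogen while the molecule falls apart. The drawn structures say this much: in `C[CH2:6][O:3][CH:7](N)[N:8]=O` the ethyl carbon C6 is bonded to O3, and both O3 and N8 are bonded to C7. On the way to `N[CH:7]=[O:3]` and `C[CH2:6][N:8]=O`, C6-N8 forms, C6-O3 breaks and C7-N8 breaks. The reacting atoms C6, O3, C7 and N8 make up a ring of four atoms at the transition state.

The forecaster reasoned that the amino group on C7 should push electrons toward the emerging carbonyl carbon and should weaken C7-N8. It thought that the nitroso nitrogen could serve as a fair nucleophile toward a saturated carbon whose oxygen is leaving. Against this, the forecaster argued that C6 could not reach a proper backside approach, since O3 and N8 hang on the same carbon. The angles at C6 were expected to be pinched. The forecaster judged that the cost of giving up the carbon-oxygen single bond would be repaid only in part at the saddle point by the incipient bond to nitrogen and by the carbonyl. A costly step, eased somewhat by the amino group, was therefore expected.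

For the geometry, the forecaster reasoned that the ethyl group would have to come away from oxygen to a great extent before nitrogen could bind it, so that C6-O3 should be stretched clearly beyond a normal single bond. The forecaster assumed that C7-N8 would also be clearly elongated, since the making of the carbonyl was thought to be strongly coupled to the alkyl transfer. With all of these changes pictured as being in mid-course, the forecaster concluded that the transition state should be central.

Now to the optimised structures. The ether bond starts with C6-O3 measuring 1.43 Å at the reactant end of the path, and the saddle point has C6-O3 measuring 2.05 Å at the transition state. On this length, the forecast of 2.05 Å for C6-O3 is exactly the calculated value and counts as a hit. The bond from C7 to the nitroso nitrogen starts with C7-N8 measuring 1.55 Å at the reactant end of the path and then shows C7-N8 measuring 1.71 Å at the transition state. The forecast of 1.95 Å for C7-N8 is 0.24 Å longer than the calculated value. The new bond appears with C6-N8 measuring 2.19 Å, against C6-N8 measuring 1.48 Å at the product end of the path.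

How far have the bonds come? A word on definitions: the bond orders are of Wiberg's kind, in the IAO basis and the charges are IAO charges, at B3LYP-D3(BJ)/def2-SVP. In the calculation, C6-O3 has covered 59% of the way to its product bond order at the transition state, while C6-N8 has covered 35% of the way to its product bond order. For the third bond, C7-N8 has covered 28% of the way to its product bond order. Across them, on average the three forming and breaking bonds stand at 40% of their change in bond order. Besides, the path has a single stage. As to the place of the saddle point on the path, the blind forecast that the transition state would be central holds: this is a central transition state.

There remains the energy, and its convention comes in here: what follows is electronic energy at ωB97M-V/def2-TZVP on geometries from B3LYP-D3(BJ)/def2-SVP in the gas phase wherever nothing else is named, with each barrier counted from the minimum at the reactant end of the path. The products end gives a reaction energy in electronic energy between the minima at the two ends of the path at ωB97M-V/def2-TZVP//B3LYP-D3(BJ)/def2-SVP in the gas phase that comes to -16.2 kcal/mol. The geometry level itself yields a barrier of 49.7 kcal/mol in electronic energy above the minimum at the reactant end of the path at B3LYP-D3(BJ)/def2-SVP in the gas phase. A second functional returns a barrier of 60.4 kcal/mol in electronic energy above the minimum at the reactant end of the path at M06-2X/def2-TZVP//B3LYP-D3(BJ)/def2-SVP in the gas phase. The reference value of this answer is a barrier of 57.5 kcal/mol in electronic energy above the minimum at the reactant end of the path at ωB97M-V/def2-TZVP//B3LYP-D3(BJ)/def2-SVP in the gas phase. Set against that number, the blind forecast of 46.0 kcal/mol for the barrier in electronic energy above the minimum at the reactant end of the path at ωB97M-V/def2-TZVP//B3LYP-D3(BJ)/def2-SVP in the gas phase lies 11.5 kcal/mol under the calculated value.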